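`C[CH:1]=[C:7]=O.COC(OC)[CH:5]=[O:8]`

Two bonds have to be made, C1-C5 and C7-O8. At the same time, C1-C7 drops to a single bond and C5-O8 drops to a single bond. The starting molecules are `C[CH:1]=[C:7]=O`, a ketene with a methyl group on C1, and `COC(OC)[CH:5]=[O:8]`, an aldehyde whose carbonyl carbon C5 is attached to a carbon bearing two methoxy groups. The product `COC(OC)[C@@H:5]1[C@H:1](C)[C:7](=O)[O:8]1` is a four-membered ring of three carbons and one oxygen, with a carbonyl group on the ring and the methyl and dimethoxymethyl groups on neighbouring ring carbons.

This step has one saddle point, yet several numbers can be quoted as its barrier. How high does that saddle point stand above the starting molecules? What becomes of the height when zero-point, thermal and standard-state terms enter? And how far does it depend on the functional and basis set, with the geometries held as they are?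

A convention has to come first. Barriers are counted from the separated molecules; unless something else is named they are given in electronic energy, in the gas phase, at ωB97M-V/def2-TZVP//B3LYP-D3(BJ)/def2-SVP. On that footing, the calculation gives a barrier in electronic energy above the separated molecules at ωB97M-V/def2-TZVP//B3LYP-D3(BJ)/def2-SVP in the gas phase that comes to 22.7 kcal/mol.

The kinds of energy can now be taken one at a time. The zero-point term leads to a barrier in electronic energy with zero-point energy above the separated molecules at ωB97M-V/def2-TZVP//B3LYP-D3(BJ)/def2-SVP in the gas phase that comes to 24.4 kcal/mol. Seen at the level of the geometry, going from electronic energy to electronic energy with zero-point energy at B3LYP-D3(BJ)/def2-SVP in the gas phase raises the barrier, counted from the separated molecules, by 1.7 kcal/mol. The next kind brings a barrier in enthalpy above the separated molecules at ωB97M-V/def2-TZVP//B3LYP-D3(BJ)/def2-SVP in the gas phase that comes to 23.6 kcal/mol. The matching comparison is this step's second one: going from electronic energy to enthalpy at B3LYP-D3(BJ)/def2-SVP in the gas phase moves the barrier, counted from the separated molecules, by 0.9 kcal/mol, which counts as about the same.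

The free energy of activation is the free energy of the saddle point minus that of the starting molecules, the quantity to which a rate constant answers. The harmonic treatment yields a barrier in free energy (harmonic, 1 atm) above the separated molecules at ωB97M-V/def2-TZVP//B3LYP-D3(BJ)/def2-SVP in the gas phase that comes to 37.2 kcal/mol, and going from electronic energy to free energy (harmonic, 1 atm) at B3LYP-D3(BJ)/def2-SVP in the gas phase raises the barrier, counted from the separated molecules, by 14.5 kcal/mol. Treating the low modes separately leaves a barrier in free energy (low modes after Grimme, 1 atm) above the separated molecules at ωB97M-V/def2-TZVP//B3LYP-D3(BJ)/def2-SVP in the gas phase that comes to 37.7 kcal/mol, and going from electronic energy to free energy (low modes after Grimme, 1 atm) at B3LYP-D3(BJ)/def2-SVP in the gas phase raises the barrier, counted from the separated molecules, by 15.0 kcal/mol. The remaining choice is the standard state. For the harmonic treatment, this step then has a barrier in free energy (harmonic, 1 M) above the separated molecules at ωB97M-V/def2-TZVP//B3LYP-D3(BJ)/def2-SVP in the gas phase that comes to 35.3 kcal/mol, and going from electronic energy to free energy (harmonic, 1 M) at B3LYP-D3(BJ)/def2-SVP in the gas phase raises the barrier, counted from the separated molecules, by 12.6 kcal/mol. With the low modes treated after Grimme, the saddle point stands at a barrier in free energy (low modes after Grimme, 1 M) above the separated molecules at ωB97M-V/def2-TZVP//B3LYP-D3(BJ)/def2-SVP in the gas phase that comes to 35.8 kcal/mol, and going from electronic energy to free energy (low modes after Grimme, 1 M) at B3LYP-D3(BJ)/def2-SVP in the gas phase raises the barrier, counted from the separated molecules, by 13.1 kcal/mol.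

That leaves the level of theory. Keeping the structures of the saddle point and of the minima on both sides as B3LYP-D3(BJ)/def2-SVP gave them, the barrier in electronic energy above the separated molecules in the gas phase is 19.4 kcal/mol at B3LYP-D3(BJ)/def2-SVP, 17.8 kcal/mol at PBE0-D3(BJ)/def2-SVP, 19.3 kcal/mol at PBE0-D3(BJ)/def2-TZVP, 22.8 kcal/mol at ωB97X-D/def2-SVP and 22.7 kcal/mol at ωB97M-V/def2-TZVP. Each of the other levels can also be set against the one that produced the geometries. For the first of them, going from B3LYP-D3(BJ)/def2-SVP to PBE0-D3(BJ)/def2-SVP//B3LYP-D3(BJ)/def2-SVP, in electronic energy in the gas phase, lowers the barrier, counted from the separated molecules, by 1.6 kcal/mol. With the triple-zeta basis, going from B3LYP-D3(BJ)/def2-SVP to PBE0-D3(BJ)/def2-TZVP//B3LYP-D3(BJ)/def2-SVP, in electronic energy in the gas phase, moves the barrier, counted from the separated molecules, by 0.0 kcal/mol, which counts as about the same. For the remaining functional, going from B3LYP-D3(BJ)/def2-SVP to ωB97X-D/def2-SVP//B3LYP-D3(BJ)/def2-SVP, in electronic energy in the gas phase, raises the barrier, counted from the separated molecules, by 3.5 kcal/mol.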